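`N#Cc1ccc([C:1]2=[CH:5][CH2:3][S:8][CH:9]=[CH:2]2)cc1>>N#Cc1ccc(/[C:1]([CH:5]=[CH2:3])=[CH:2]/[CH:9]=[S:8])cc1`

`[CH:1]1=[CH:5][CH2:3][S:8][CH:9]=[CH:2]1>>[CH:1](/[CH:5]=[CH2:3])=[CH:2]/[CH:9]=[S:8]`

One class holds both reactions shown: taken from left to right as drawn, either one is a six-electron ring opening of a 2H-thiopyran, in which the bond from sulfur to the saturated ring carbon breaks, to an open-chain thiocarbonyl compound with a cis middle double bond.

One group separates the two: the 4-cyanophenyl member carries a 4-cyanophenyl group on C1, and the hydrogen member carries a hydrogen atom there. On the left-hand side of each reaction stands a six-membered ring of C1, C5, C3, S8, C9 and C2, with C3 as its saturated methylene carbon and with double bonds at C1-C5 and C2-C9. On the right-hand side stands an open chain with a methylene carbon, C3, at one end and a thiocarbonyl sulfur, S8, at the other. For both members the changes are the same. S8-C3 breaks, and the ring is gone. C3-C5 rises to a double bond, C1-C2 rises to a double bond, and S8-C9 rises to a double bond. C5-C1 drops to a single bond, and C2-C9 drops to a single bond. On both sides the changed group stands on C1, an atom whose bonds change. C1 is bonded to C5 and C2, and S8 and C3, the atoms of the broken bond, stand further off.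

The structures of reactants and products were optimised once, in the gas phase, and both media use them; lower means more negative or less positive, and a lower member is named only where the two differ by more than 1.0 kcal/mol; either member's reaction energy is a difference between the reactant and the product, each at its lowest located minimum: right-hand side less left-hand side; the four reaction energies are electronic energies, computed at B3LYP-D3(BJ)/def2-SVP.

For the reaction energy in the gas phase the calculation returns 15.3 kcal/mol for the 4-cyanophenyl member and 12.9 kcal/mol for the hydrogen member: the hydrogen member is lower in reaction energy by 2.4 kcal/mol.

The 4-cyanophenyl member has a reaction energy of 14.7 kcal/mol in a conductor-like polarizable continuum model of toluene, the hydrogen member one of 12.2 kcal/mol; the difference comes to 2.5 kcal/mol, and the lower value belongs to the hydrogen member.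

The difference, the hydrogen member's reaction energy less the 4-cyanophenyl member's, is what a formal exchange would cost or give: the hydrogen member's reaction forwards together with the 4-cyanophenyl member's backwards.

The 4-cyanophenyl member's reaction energy shifts by -0.6 kcal/mol between the gas phase and the conductor-like model of toluene; the hydrogen member's shifts by -0.7 kcal/mol; that takes the difference from -2.4 kcal/mol to -2.5 kcal/mol: a change of 0.1 kcal/mol.

In this class, where 222 pairs of 205 reactions are counted, this change of medium shifts a reaction energy by 0.7 kcal/mol and the difference within a pair by 0.3 kcal/mol, median sizes; in eight pairs out of ten the difference changes by at most 0.6 kcal/mol; a lower member is named in the gas phase in 181 pairs; in the conductor-like model of toluene that member stays lower in 177, gives way in none, and the call is too close in 4; that count includes this pair.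

For a pair of the class that was not counted, the difference in the gas phase serves as the estimate in the conductor-like model of toluene, to within 0.6 kcal/mol eight times out of ten; of the 181 ranked pairs the ranking survives in 177; for a single reaction energy the median shift is 0.7 kcal/mol, two times the difference's 0.3 kcal/mol or more; agreement between the two settings is counted; the accuracy of the continuum model is a separate matter.

Carried over unchanged, this pair's difference would be off by 0.1 kcal/mol, within the 0.6 kcal/mol allowed; the hydrogen member stays the lower member, in the gas phase and in the conductor-like model of toluene.

How often such an estimate holds was counted on some computed cases of the class; for further cases it may hold less often.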